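The question is how high the barrier of this step stands at each level of theory on the same geometries, and how large the shift is against the level at which those geometries were optimised.

The structures as drawn are `CC/[CH:2]=[CH:4]/[CH:1]=[CH2:9].FC(F)[CH:7]=[O:3]>>CC[C@H:2]1[CH:4]=[CH:1][CH2:9][O:3][C@@H:7]1C(F)F`. An ethyl group sits on C2, at one end of the diene, and the other end, C9, is a methylene end. C4 and C1 are the inner carbons. On the other partner, C7 carries a difluoromethyl group and stands next to O3. Two bonds form, C2-C7 and C9-O3, so the product holds a ring of six atoms. C7-O3, C2-C4 and C1-C9 each drop to a single bond, and C4-C1 rises to a double bond. The step drawn here, read from left to right, is a hetero-Diels-Alder reaction of a diene with a heterodienophile. The transition state is exo, and its reacting atoms form a ring of six atoms.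

The saddle point and the minima on both sides were optimised at B3LYP-D3(BJ)/def2-SVP in gas phase; every other level here is a single point on those geometries. How high is the barrier at the geometry's own level, what does each other level give for this saddle point, and how large is each shift?

Here the level is B3LYP-D3(BJ)/def2-SVP in the gas phase, energies are told in electronic energy and a barrier is measured from the separated molecules, save where something else is named. The step has a barrier of 14.1 kcal/mol above the separated molecules, in electronic energy at B3LYP-D3(BJ)/def2-SVP in the gas phase. Removing the dispersion term gives a barrier of 22.2 kcal/mol above the separated molecules, in electronic energy at B3LYP/def2-SVP//B3LYP-D3(BJ)/def2-SVP in the gas phase. A change of basis set alone gives a barrier of 13.0 kcal/mol above the separated molecules, in electronic energy at B3LYP-D3(BJ)/6-31G(d)//B3LYP-D3(BJ)/def2-SVP in the gas phase. The next level in line, with a different functional and basis set, gives a barrier of 21.5 kcal/mol above the separated molecules, in electronic energy at M06-2X/def2-TZVP//B3LYP-D3(BJ)/def2-SVP in the gas phase. The remaining two levels share a functional and differ in basis set. The first of them gives a barrier of 18.4 kcal/mol above the separated molecules, in electronic energy at ωB97X-D/def2-SVP//B3LYP-D3(BJ)/def2-SVP in the gas phase. The second gives a barrier of 23.8 kcal/mol above the separated molecules, in electronic energy at ωB97X-D/def2-TZVP//B3LYP-D3(BJ)/def2-SVP in the gas phase.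

Now the two sides of the step. The geometry's own level assigns them a -32.1 kcal/mol reaction energy between the separate, relaxed molecules of the two sides, in electronic energy at B3LYP-D3(BJ)/def2-SVP in the gas phase. Removing the dispersion term gives a -24.5 kcal/mol reaction energy between the separate, relaxed molecules of the two sides, in electronic energy at B3LYP/def2-SVP//B3LYP-D3(BJ)/def2-SVP in the gas phase. The change of basis set gives a -32.0 kcal/mol reaction energy between the separate, relaxed molecules of the two sides, in electronic energy at B3LYP-D3(BJ)/6-31G(d)//B3LYP-D3(BJ)/def2-SVP in the gas phase. The next level gives a -32.5 kcal/mol reaction energy between the separate, relaxed molecules of the two sides, in electronic energy at M06-2X/def2-TZVP//B3LYP-D3(BJ)/def2-SVP in the gas phase. The remaining pair gives a -37.9 kcal/mol reaction energy between the separate, relaxed molecules of the two sides, in electronic energy at ωB97X-D/def2-SVP//B3LYP-D3(BJ)/def2-SVP in the gas phase and a -29.7 kcal/mol reaction energy between the separate, relaxed molecules of the two sides, in electronic energy at ωB97X-D/def2-TZVP//B3LYP-D3(BJ)/def2-SVP in the gas phase.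

That leaves the shifts of the barrier, taken in the same order. For the dispersion term, at B3LYP-D3(BJ)/def2-SVP, in electronic energy, the D3(BJ) dispersion term lowers the barrier, counted from the separated molecules, by 8.1 kcal/mol. For the basis set, in electronic energy in the gas phase, the change from B3LYP-D3(BJ)/def2-SVP to B3LYP-D3(BJ)/6-31G(d)//B3LYP-D3(BJ)/def2-SVP lowers the barrier, counted from the separated molecules, by 1.1 kcal/mol. For the next level, in electronic energy in the gas phase, the change from B3LYP-D3(BJ)/def2-SVP to M06-2X/def2-TZVP//B3LYP-D3(BJ)/def2-SVP raises the barrier, counted from the separated molecules, by 7.4 kcal/mol. For the first of the remaining pair, in electronic energy in the gas phase, the change from B3LYP-D3(BJ)/def2-SVP to ωB97X-D/def2-SVP//B3LYP-D3(BJ)/def2-SVP raises the barrier, counted from the separated molecules, by 4.3 kcal/mol. For the second, in electronic energy in the gas phase, the change from B3LYP-D3(BJ)/def2-SVP to ωB97X-D/def2-TZVP//B3LYP-D3(BJ)/def2-SVP raises the barrier, counted from the separated molecules, by 9.7 kcal/mol.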